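`C/[C:3](C1CC1)=[S+:9]\[O-:5].c1coc([C:6]#[CH:8])n1>>C[C@@:3]1(C2CC2)[S:9][O:5][CH:8]=[C:6]1c1ncco1`

`C/[C:3](CC#N)=[S+:9]\[O-:5].c1coc([C:6]#[CH:8])n1>>C[C@:3]1(CC#N)[S:9][O:5][CH:8]=[C:6]1c1ncco1`

Each of the two reactions drawn here, read from left to right, is a 1,3-dipolar cycloaddition of a sulfine (a thiocarbonyl oxide) to an alkyne.

What stays the same in the cyclopropyl member and the cyanomethyl member: the alkyne, the three atoms of the sulfine unit, and the methyl group on C3. The alkyne is an ethynyl group on an oxazole ring, attached at the ring carbon between the ring oxygen and the ring nitrogen. C6 is the alkyne carbon carrying the oxazole; C8 is the terminal one with its hydrogen. In the sulfine, C3 is double-bonded to S9, S9 carries the formal positive charge, and O5, bonded to S9, carries the formal negative charge. Two bonds form: C3-C6 and O5-C8. C3-S9 drops to a single bond. C6-C8, a triple bond in the alkyne, is a double bond in the product. Nothing is drawn as breaking. The one change is the second group on C3, an atom that gains a bond: a cyclopropyl ring attached directly through one of its carbons in the cyclopropyl member, a methylene carrying a cyano group in the cyanomethyl member. The methylene stands between C3 and the cyano group. Each product is a five-membered ring of C3, S9, O5, C8 and C6, with uncharged sulfur and oxygen, the oxazole on C6, and the methyl and the varied group both on C3.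

The barriers are told in electronic energy, in the gas phase; the energies at both levels rest on the geometries optimised at B3LYP-D3(BJ)/def2-SVP; at 1.0 kcal/mol or less a gap counts as too close to call; for either member a barrier is the height above the separated molecules.

At M06-2X/def2-TZVP the calculation gives 19.3 kcal/mol for the cyclopropyl member and 20.7 kcal/mol for the cyanomethyl member, a gap of 1.4 kcal/mol with the cyclopropyl member as the lower.

For the cyclopropyl member the barrier at ωB97M-V/def2-TZVP is 19.5 kcal/mol, for the cyanomethyl member it is 19.7 kcal/mol; with 0.2 kcal/mol between the two, the barriers are too close to call.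

The change from M06-2X/def2-TZVP to ωB97M-V/def2-TZVP moves the cyclopropyl member's barrier by +0.2 kcal/mol and the cyanomethyl member's by -1.0 kcal/mol: the gap (the cyanomethyl member's barrier less the cyclopropyl member's) goes from +1.4 kcal/mol to +0.2 kcal/mol and so moves by 1.2 kcal/mol.

Taking the counted pairs of the class together, 566 pairs of 461 reactions, by size, the median move is 0.6 kcal/mol for a barrier and 0.2 kcal/mol for a gap, and eight gaps of ten move by 0.5 kcal/mol or less; the order that is called at M06-2X/def2-TZVP, in 259 pairs, stands at ωB97M-V/def2-TZVP in 251, is turned round in none and is too close to call in 8; this pair is among those counted.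

Where a further pair of the class comes in, the gap at ωB97M-V/def2-TZVP is estimated as the gap at M06-2X/def2-TZVP, plus or minus 0.5 kcal/mol in eight cases of ten; the barriers themselves move at least twice as far: 0.6 kcal/mol in the median against 0.2 kcal/mol; none of these numbers says how accurate either level is.

With 1.2 kcal/mol, the move of this pair's gap lies beyond the 0.5 kcal/mol that eight of ten keep; the pair's order, called at M06-2X/def2-TZVP, comes too close to call at ωB97M-V/def2-TZVP.

How often such an estimate holds was counted on some computed cases of the class; for further cases it may hold less often.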